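What has to happen for `CC(C)(C)O[C:5]1=[CH:9][CH2:3][S:6](=O)(=O)[C@@H:1]1C>>CC(C)(C)O/[C:5](=[CH:1]/C)[CH:9]=[CH2:3].O=[S:6]=O` to go, and what does the top of that path look like?

The forecaster reasoned from the structures alone, and it thought that the ring would shed its sulfur fragment in one motion. Both carbon-sulfur bonds should stretch at once.

Let us read the drawing slowly, the way you would at your desk. The reactant holds a five-membered ring. S6 carries two oxygen atoms and is bonded to C1 and C3. C1 carries a methyl group, C5 carries the tert-butoxy group, C5 is double-bonded to C9, and C3 is a methylene end. Compare the two sides of the arrow and you can list the changes yourself: C1-S6 and C3-S6 break, C1-C5 and C9-C3 each rise to a double bond, and C5-C9 drops to a single bond. As drawn, from left to right, this step is a cheletropic loss of sulfur dioxide from a 3-sulfolene to a diene.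

Now back to the forecaster's line of thought, one guess at a time. The forecaster judged that the climb would be that of a neutral bond cleavage with no intermediate. The forecaster reasoned that the substituents would make the two breaking bonds unequal. It argued that the methyl group on C1 and the tert-butoxy group on C5 would let that end carry partial radical or cationic character, but it was probably mistaken about the tert-butoxy group, which would sit on the middle carbon of the resulting allyl unit and offer little stabilization. On the forecaster's argument, C1-S6 should lead and be the longer bond at the saddle. C3-S6 should stretch less at its unsubstituted methylene end. The forecaster pictured both bonds partly broken and the diene conjugation partly formed at the top. It concluded that the saddle would lean toward neither end of the path and would be central.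

Now we can turn to the calculation and take your question piece by piece. Barriers are counted from the minimum at the reactant end of the path; unless something else is named they are given in free energy (low modes after Grimme, 1 atm), in the gas phase, at ωB97M-V/def2-TZVP//B3LYP-D3(BJ)/def2-SVP. The path runs in one stage. The step as a whole comes with a 15.1 kcal/mol reaction energy in free energy (low modes after Grimme, 1 atm) between the minima at the two ends of the path at ωB97M-V/def2-TZVP//B3LYP-D3(BJ)/def2-SVP in the gas phase. The climb to the top comes out as a barrier of 35.8 kcal/mol in free energy (low modes after Grimme, 1 atm) above the minimum at the reactant end of the path at ωB97M-V/def2-TZVP//B3LYP-D3(BJ)/def2-SVP in the gas phase. The blind forecast of 31.0 kcal/mol for the barrier in free energy (low modes after Grimme, 1 atm) above the minimum at the reactant end of the path at ωB97M-V/def2-TZVP//B3LYP-D3(BJ)/def2-SVP in the gas phase came out 4.8 kcal/mol too low.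

Next, look at the two ends of the ring in turn. Take C1-S6, which starts from a C1-S6 distance of 1.85 Å at the reactant end of the path and reaches a C1-S6 distance of 2.10 Å at the transition state. The forecast of 2.55 Å for C1-S6 came out 0.45 Å too long. At the methylene end, C3-S6 starts from a C3-S6 distance of 1.83 Å at the reactant end of the path and reaches a C3-S6 distance of 2.49 Å at the transition state. The forecast of 2.35 Å for C3-S6 came out 0.14 Å too short, which counts as a hit. Set side by side, C3-S6 at the transition state, 2.49 Å, is longer than C1-S6, 2.10 Å.

That leaves the second half of your question, the look of the top itself. The bond orders are of Wiberg's kind, in the IAO basis and the charges are IAO charges, at B3LYP-D3(BJ)/def2-SVP. Stay with the two breaking bonds for a moment: the bond order of C1-S6 at the transition state, 0.49, is larger than that of C3-S6, 0.27. Measured along each bond's own change, C1-S6 stands at 38% of its change in bond order at the transition state, and C3-S6 stands at 65% of its change in bond order. C3-S6 is further along than C1-S6 at the transition state. The forecaster's guess that C1-S6 would lead and be the longer bond does not hold. Now look at the carbon chain that becomes the diene, where the saddle shows a C1-C5 bond order of 1.17 at the transition state, a C9-C3 bond order of 1.45 and a C5-C9 bond order of 1.39. The sulfur atom is worth a glance too: S6 comes in with a charge of 1.90 e on S6 at the reactant end of the path and stands at the top with a charge of 1.49 e on S6 at the transition state. The pair of breaking bonds can also be read as one figure: on average the two breaking bonds stand at 51% of their change in bond order. Beside that figure belongs a synchronicity of 0.73 at the transition state. The blind forecast that the transition state would be central holds: the transition state is central.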